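Which groups sit on or next to the reacting atoms of this step, drawn as `C/[N:1]=[CH:7]/[CH:2]=[CH:8]\[O:6][C:9](=O)c1cccc([N+](=O)[O-])c1>>C[N:1](/[CH:7]=[CH:2]\[CH:8]=[O:6])[C:9](=O)c1cccc([N+](=O)[O-])c1`? As drawn, from left to right, this step is a 1,5-shift of an acyl group from oxygen to nitrogen.

N1 carries a methyl group. C9 is the acyl carbon, and besides its carbonyl oxygen it carries a meta-nitrophenyl group. Next to N1 stands C7 and next to O6 stands C8; each of these two carbons bears one hydrogen, as does C2 between them.

What is the reactant as a whole? A chain of five atoms, N1, C7, C2, C8 and O6, joins the nitrogen to the oxygen. N1 and C7 share the double bond of an imine at one end of this chain. C2 and C8 share the double bond of an enol ester at the other end, where O6 is bonded to C9.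

What is the product? It is an amide at one end, with the methyl group, C7 and C9 all on N1. At the other end it is an aldehyde, with C8 as the carbonyl carbon.

Which bonds change between these two structures? At the acyl carbon, N1-C9 forms and O6-C9 breaks. Along the chain, N1-C7 drops to a single bond, C7-C2 rises to a double bond, C2-C8 drops to a single bond, and C8-O6 rises to a double bond.

Every barrier is taken from the reactant at its lowest located minimum; barriers are told in electronic energy, at B3LYP-D3(BJ)/def2-SVP; every structure stays as optimised in the gas phase; a solvent model changes the energy alone. From the gas phase to a conductor-like polarizable continuum model of toluene this step's barrier goes from 11.5 kcal/mol to 9.6 kcal/mol; that makes a shift of -1.9 kcal/mol. Among the steps counted for the class, 155 in all, eight of ten shifts lie from -1.5 kcal/mol to -0.2 kcal/mol, around a median of -0.9 kcal/mol; this step, itself counted, lies below that span. With a further step of the class in view, the class's rule gives that step's barrier in the conductor-like model of toluene as the one in the gas phase less 0.9 kcal/mol; the margin that goes with the estimate is 0.7 kcal/mol, the farthest that the span runs from its median; the margin is as wide as the shift scatters in the class and says nothing of a model's accuracy; more than half of the median shift is margin here (0.7 kcal/mol of 0.9 kcal/mol): the direction carries to a further step, the size much less so. Carried out on this step, the rule gives 11.5 kcal/mol less 0.9 kcal/mol, that is 10.6 kcal/mol, beside 9.6 kcal/mol computed in the conductor-like model of toluene, so that 1.0 kcal/mol lies between the two, outside the margin; with nothing taken off the gap would be 1.9 kcal/mol.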